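At the reactant end of the path, before any bond has started to change, two molecules are present: methanol, `[CH3:9][OH:6]`, and a ketone, `CC(=O)OC[C:7](C(F)F)=[O:3]`. With labels on the reacting atoms, the step as drawn is `[CH3:9][OH:6].CC(=O)OC[C:7](C(F)F)=[O:3]>>[CH2:9]=[O:6].CC(=O)OC[C@@H:7](C(F)F)[OH:3]`. The step drawn here, read from left to right, is an uncatalysed transfer of two hydrogens from an alcohol to a carbonyl group.

In methanol, C9 carries three hydrogens, one of them named H9, and a single bond to O6, which carries H6. Of these hydrogens, H9 and H6 are the two that change partners; the two unnamed hydrogens stay on C9. In the ketone, C7 is the carbonyl carbon and O3 is its oxygen. Besides O3, C7 has two neighbours, both carbons. One is the carbon of a difluoromethyl group, which bears two fluorines and one hydrogen. The other is a methylene carbon, and this methylene is bonded to the single-bonded oxygen of an acetate ester. The ester group therefore stands one carbon away from C7, and its own carbonyl group is drawn unchanged on both sides of the arrow. All species are neutral as drawn.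

Four bonds to hydrogen are involved. H9 passes from carbon to carbon: H9-C9 breaks and H9-C7 forms. H6 passes from oxygen to oxygen: O6-H6 breaks and H6-O3 forms. Two bonds thus form and two break, all in the same step. Between the heavier atoms, C9-O6 rises to a double bond and C7-O3 drops to a single bond. The connectivity of the carbon skeleton in each molecule stays as drawn, and the difluoromethyl group, the methylene and the ester group all remain attached as they were.

At the product end stand formaldehyde, `[CH2:9]=[O:6]`, and an alcohol, `CC(=O)OC[C@@H:7](C(F)F)[OH:3]`. In formaldehyde, C9 bears the two unnamed hydrogens and a double bond to O6. In the alcohol, C7 bears the former H9, a hydroxyl group made up of O3 and the former H6, the difluoromethyl group and the methylene that leads to the ester. These four different substituents make C7 a stereocentre, with the configuration given in the drawn structure. The alcohol group of one partner has become a carbonyl group, and the carbonyl group of the other has become an alcohol group.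

Energies are electronic, at B3LYP-D3(BJ)/def2-SVP in the gas phase, counted from the complex of the two partners; how far a bond has come means the share made of its change in Wiberg bond order between the path's two ends. The step has a barrier of 28.4 kcal/mol and a reaction energy of -1.1 kcal/mol. The saddle point in numbers: H9-C7 1.33 Å (bond order 0.46), H6-O3 1.24 Å (bond order 0.39), H9-C9 1.34 Å (bond order 0.46) and O6-H6 1.15 Å (bond order 0.48). On the mean the four forming and breaking bonds have come 48% of their way at the saddle point; the 125 steps of its class computed alike show a median of 51%, eight of ten between 48% and 53%: this step lies at the lower edge of that span, within a point of its end. Up to a reaction energy of +6.0 kcal/mol, their median, these steps make up the less uphill half, with saddle points at a median of 50%; the other half at 52%: in this class the bonds have come less far at the saddle points of the less uphill steps; this step is of the less uphill half. Beside two other classes computed alike, from the most downhill on, each with its median reaction energy and the median of how far the bonds have come at its saddle points: 33 steps of the kind a transfer of two hydrogens from a dihydroarene to an alkene, drawn as one step: -39.0 kcal/mol, 40%; 165 steps of the kind a [3,3]-sigmatropic rearrangement of an allylic cyanate or thiocyanate to an isocyanate or isothiocyanate: -29.7 kcal/mol, 38%; this step's own class, 125 steps: +6.0 kcal/mol, 51%. In this step's class the bonds have come within 3 points of the class's median in eight of ten or more of the steps: so much to allow for on a next step of the class; less far the less uphill that next step is.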